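What path does the step `O=c1o[cH:4][cH:2][cH:7][c:9]1Cl.O=[N+]([O-])c1ccc([C:3]#[CH:8])cc1>>O=C1O[C@@H:4]2[CH:2]=[CH:7][C@@:9]1(Cl)[C:3](c1ccc([N+](=O)[O-])cc1)=[CH:8]2` take, and how high is its barrier?

C9 carries the chlorine and is joined to the ring carbonyl carbon, while C4 carries one hydrogen and is joined to the ring oxygen. On the alkyne, C3 carries the nitrophenyl group and C8 carries one hydrogen. Partner A is `O=c1o[cH:4][cH:2][cH:7][c:9]1Cl`, which bears C2, C4, C7 and C9, and partner B is `[CH:8]#[C:3]c1ccc([N+](=O)[O-])cc1`, which bears C3 and C8. The step drawn here, read from left to right, is a Diels-Alder reaction of a 2-pyrone with an alkyne.

Two bonds form, C9-C3 and C4-C8. In the product, C7-C2 rises to a double bond, C9-C7 and C2-C4 each drops to a single bond, and the triple bond C3-C8 has become a double bond.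

The forecaster reasoned that the nitrophenyl group would pull density out of the triple bond and leave C8 as the most electrophilic site. It mistakenly thought that the lone pair of the ring oxygen would push density onto C4, whereas that lone pair in fact enriches C2 and C9. On that premise, the forecaster judged that C9 and C3 would be the less favoured pair electronically. So the forecaster expected C4-C8 to be further along than C9-C3 at the transition state. For the barrier, the forecaster reasoned that partner A would pay for giving up its delocalization, and it thought that an alkyne would be a weak partner. It expected the supposed match between the C4 and C8 ends to lower that cost somewhat.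

How long are the two forming bonds at the saddle point? The optimised structure has C9-C3 at 2.78 Å and C4-C8 at 1.93 Å at the transition state. The forecast of 2.45 Å for C9-C3 came out 0.33 Å too short. The forecast of 2.15 Å for C4-C8 came out 0.22 Å too long. For comparison, the product has C9-C3 at 1.55 Å at the product end of the path and C4-C8 at 1.52 Å.

How far has each bond come? By bond order is meant the Wiberg bond order in the IAO basis, by charge the IAO charge, at B3LYP-D3(BJ)/def2-SVP. The saddle point carries a bond order of 0.14 for C9-C3 at the transition state and a bond order of 0.49 for C4-C8. C9-C3 stands at 15% of its change in bond order, and C4-C8 stands at 49% of its change in bond order. Along the path C9-C3 lags behind C4-C8. On the sequence of the two bonds, the blind forecast that C4-C8 would be further along than C9-C3 at the transition state holds: C4-C8 is further along than C9-C3 at the transition state. Around the ring of partner A, the same structure has a bond order of 1.44 for C7-C2 at the transition state, a bond order of 1.42 for C9-C7 and a bond order of 1.28 for C2-C4, and the alkyne keeps a bond order of 2.35 for C3-C8.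

Where on the path does this structure lie? The two forming bonds have made 32% of their change in bond order on average, and the transition state is early. The path runs in one stage.

That leaves the energies. The level is PBE0-D3(BJ)/def2-TZVP//B3LYP-D3(BJ)/def2-SVP in the gas phase and the energies are given in electronic energy, unless something else is named; a barrier is counted from the separated molecules. The calculation arrives at a barrier in electronic energy above the separated molecules at PBE0-D3(BJ)/def2-TZVP//B3LYP-D3(BJ)/def2-SVP in the gas phase that comes to 13.9 kcal/mol. The blind forecast of 24.0 kcal/mol for the barrier in electronic energy above the separated molecules at PBE0-D3(BJ)/def2-TZVP//B3LYP-D3(BJ)/def2-SVP in the gas phase came out 10.1 kcal/mol too high. The step ends with a reaction energy of -37.5 kcal/mol in electronic energy between the separate, relaxed molecules of the two sides at PBE0-D3(BJ)/def2-TZVP//B3LYP-D3(BJ)/def2-SVP in the gas phase.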